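Begin at the reactant end of the path, with the structure exactly as drawn, and accept only what the drawing itself shows. The reaction is `CC(=O)OC[C:9](=[CH2:7])[CH2:3][N:2]=[N+:8]=[N-:6]>>CC(=O)OC[C:9]([CH2:7][N:6]=[N+:8]=[N-:2])=[CH2:3]`. The step drawn here, read from left to right, is a [3,3]-sigmatropic shift of an allylic azide (Winstein rearrangement). The molecules on the two sides of this step are the same, though atoms have changed places: the step is degenerate.

Read the left side atom by atom. C9 carries three neighbours: a methylene carbon that leads through oxygen into the acetate ester group, C7 through a double bond, and C3 through a single bond. C3 holds the azide chain, and that chain runs N2, N8, N6: N8 bears the formal positive charge, N6 the formal negative one, and N2 is the atom tied to carbon. Now the right side. C7 holds the chain, through N6, while N2 stands at the free end and bears the formal negative charge; N8 keeps its positive charge. The double bond now joins C9 and C3. Two bonds are at stake, then: N6-C7 forms and N2-C3 breaks. C9-C7 drops to a single bond and C3-C9 rises to a double bond. The ester group is drawn alike on both sides.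

A sceptic wants distances and energies, and wants them on stated terms. Here the level is B3LYP-D3(BJ)/def2-SVP in the gas phase, energies are told in electronic energy and a barrier is measured from the minimum at the reactant end of the path, save where something else is named. By bond order is meant the Wiberg bond order in the IAO basis.

How wide is the gap between N6 and C7, and how much bond order does N2-C3 hold, at the point nearest the start of the stretch in which they change? In the calculation, at 3% of the stretch of the path in which the bonds change, the electronic energy at B3LYP-D3(BJ)/def2-SVP in the gas phase is 9.0 kcal/mol above the minimum at the reactant end of the path, with N6-C7 at 2.62 Å (bond order 0.05), N2-C3 at 1.54 Å (0.87).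

Where along that stretch does the transition state lie? The transition state is reached at 50% of the stretch of the path in which the bonds change.

How high is that transition state, at each of two levels? The calculation has a barrier of 25.3 kcal/mol above the minimum at the reactant end of the path, in electronic energy at B3LYP-D3(BJ)/def2-SVP in the gas phase. Beside it stands a barrier of 27.5 kcal/mol above the minimum at the reactant end of the path, in electronic energy at ωB97M-V/def2-TZVP//B3LYP-D3(BJ)/def2-SVP in the gas phase.

Is this transition state early, central or late? Early or late is judged here by the bond orders: on average the two forming and breaking bonds have come 50% of their way at the transition state (early under 40%, late over 60%), which makes it central; the place on the way, in per cent of the stretch, is a second measure. Along the path the bonds change in one stage.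

Then what of N6-C7 and N2-C3 on the other side of the transition state? The calculation shows that at 75% of the stretch of the path in which the bonds change, the electronic energy at B3LYP-D3(BJ)/def2-SVP in the gas phase is 17.7 kcal/mol above the minimum at the reactant end of the path, with N6-C7 at 1.71 Å (bond order 0.73), N2-C3 at 2.37 Å (0.13). The path goes on beyond the point at 75% of that stretch: the energy there is still 17.7 kcal/mol above the minimum at the product end of the path. Next comes a 0.0 kcal/mol reaction energy between the minima at the two ends of the path, in electronic energy at B3LYP-D3(BJ)/def2-SVP in the gas phase.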